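`C[C:3]1(C)[CH:2]=[CH:9][C:5](c2ccco2)=[CH:4][S:7]1>>C[C:3](C)=[CH:2]/[CH:9]=[C:5](/c1ccco1)[CH:4]=[S:7]` is the 2-furyl member, and `CC[C:5]1=[CH:4][S:7][C:3](C)(C)[CH:2]=[CH:9]1>>CC/[C:5]([CH:4]=[S:7])=[CH:9]/[CH:2]=[C:3](C)C` is the ethyl member. The two reactions shown share their class: either one, taken from left to right as drawn, is a six-electron ring opening of a 2H-thiopyran, in which the bond from sulfur to the saturated ring carbon breaks, to an open-chain thiocarbonyl compound with a cis middle double bond.

Both reactions share the same six reacting atoms, S7, C3, C2, C9, C5 and C4, and in both C3 carries two methyl groups. On the left-hand side of each reaction these six atoms form a ring, with double bonds at C2-C9 and C5-C4. On the right-hand side they form an open chain with S7 at one end and C3 at the other. The changes are the same in the two members. S7-C3 breaks, and the right-hand side has no bond between these atoms. S7-C4 rises to a double bond, as do C3-C2 and C9-C5. C2-C9 and C5-C4 each drop to a single bond. The one group that is changed stands on C5: a 2-furyl group in the 2-furyl member and an ethyl group in the ethyl member. On each side, the group is therefore attached directly to an atom whose bonds change, as C5 belongs to both C9-C5 and C5-C4. C5 stands two bonds from S7, through C4.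

What is compared throughout is the electronic reaction energy at B3LYP-D3(BJ)/def2-SVP; for both members the reaction energy is taken between the reactant and the product, each at its lowest located minimum, right-hand side less left-hand side; reaction energies are ranked with their signs, the more negative being the lower, and not ranked at 1.0 kcal/mol or less apart; structures are not part of the comparison: reactants and products are the gas-phase ones in both media. For the reaction energy in the gas phase the calculation returns 12.6 kcal/mol for the 2-furyl member and 10.5 kcal/mol for the ethyl member; the difference comes to 2.1 kcal/mol, and the lower value belongs to the ethyl member. In a conductor-like polarizable continuum model of toluene the reaction energy of the 2-furyl member is 11.9 kcal/mol and that of the ethyl member 9.6 kcal/mol: the ethyl member is lower in reaction energy by 2.3 kcal/mol. On paper, the ethyl member's reaction forwards and the 2-furyl member's backwards add up to an exchange, whose energy is the ethyl member's reaction energy less the 2-furyl member's. As the medium changes, the 2-furyl member's reaction energy shifts by -0.7 kcal/mol, the ethyl member's by -0.9 kcal/mol: the difference goes from -2.1 kcal/mol to -2.3 kcal/mol, a change of 0.2 kcal/mol. For this class the count runs over 222 pairs, which draw on 205 reactions: signs aside, the median is 0.7 kcal/mol for a reaction energy's shift and 0.3 kcal/mol for a difference's change, and 0.6 kcal/mol bounds the change in eight pairs out of ten; of 181 pairs with a lower member in the gas phase, that member is still the lower in the conductor-like model of toluene in 177, the other one in none, and the call is too close in 4; this pair was itself counted. Given a further pair from this class, no correction is applied: the difference in the gas phase is taken over in the conductor-like model of toluene, and eight times out of ten that misses by 0.6 kcal/mol or less; of the 181 ranked pairs the ranking survives in 177; the 0.3 kcal/mol of a difference compares with 0.7 kcal/mol for a reaction energy on its own: at least double; what is measured is the change of medium, not the error of the continuum model. This pair's own difference changes by 0.2 kcal/mol between the two settings, within the rule's 0.6 kcal/mol; in the gas phase as in the conductor-like model of toluene, the lower reaction energy belongs to the ethyl member.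

How often such an estimate holds was counted on some computed cases of the class; for further cases it may hold less often.

The gas-phase reaction energies are better taken from ωB97M-V/def2-TZVP, which on the same geometries gives +20.2 kcal/mol for the 2-furyl member and +17.5 kcal/mol for the ethyl member.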